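`CO[C:5](=[O:3])[CH-:9][N+:1]#[C:2]c1ccc(F)cc1>>CO[c:5]1[o:3][c:2](-c2ccc(F)cc2)[n:1][cH:9]1`

`CO[C:5](=[O:3])[CH-:9][N+:1]#[C:2]c1cccnc1>>CO[c:5]1[o:3][c:2](-c2cccnc2)[n:1][cH:9]1`

Each of the two reactions drawn here, read from left to right, is a ring closure of a C-acyl nitrile ylide to an oxazole.

The single change between the two structures is the group on C2: the 4-fluorophenyl member carries a 4-fluorophenyl ring there, and the 3-pyridyl member carries a 3-pyridyl ring. In the 4-fluorophenyl member, the fluorine stands para to the ring carbon bonded to C2; in the 3-pyridyl member, the ring nitrogen stands meta to that carbon. C2 is a reacting atom, so the changed group sits directly on an atom that gains a bond. Both reactants are built alike. C9 bears one hydrogen and the formal negative charge, and it links the methyl ester carbon C5 to N1. N1 bears the formal positive charge and is triple-bonded to C2. In both members, the carbonyl oxygen O3 bonds to C2: C2-O3 is the one new bond, and no bond breaks. C5-O3, drawn double in the reactant, C9-C5, drawn single, and C2-N1, drawn triple, all become bonds of the new ring. The methoxy group stays on C5, and the hydrogen stays on C9. Each product is a neutral oxazole, a five-membered aromatic ring that carries a methoxy group and, on the carbon between its oxygen and nitrogen, the aryl group of its member.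

No lower barrier is named where the two lie within 1.0 kcal/mol; all barriers here are electronic energies in the gas phase; one set of geometries, from B3LYP-D3(BJ)/def2-SVP, serves both levels; the two barriers have the same kind of zero: the reactant at its lowest located minimum.

At B3LYP-D3(BJ)/def2-SVP the barrier is 7.1 kcal/mol for the 4-fluorophenyl member and 6.0 kcal/mol for the 3-pyridyl member; the gap is 1.1 kcal/mol, and the lower barrier is the 3-pyridyl member's.

The barriers at ωB97M-V/def2-TZVP are 7.2 kcal/mol for the 4-fluorophenyl member and 6.2 kcal/mol for the 3-pyridyl member: 1.0 kcal/mol apart, and so too close to call.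

Going from B3LYP-D3(BJ)/def2-SVP to ωB97M-V/def2-TZVP, the barrier of the 4-fluorophenyl member moves by +0.1 kcal/mol, that of the 3-pyridyl member by +0.2 kcal/mol: the gap (the 3-pyridyl member's barrier less the 4-fluorophenyl member's) goes from -1.1 kcal/mol to -1.0 kcal/mol and so moves by 0.1 kcal/mol.

Over 38 counted pairs, made of 39 reactions of this class, a single barrier moves by a median of 0.8 kcal/mol, the gap of a pair by a median of 0.7 kcal/mol, signs left aside; eight of ten gaps stay within 1.1 kcal/mol; counted over the 22 pairs whose gap is called at B3LYP-D3(BJ)/def2-SVP: the same order at ωB97M-V/def2-TZVP in 11, the other order in none, too close to call in 11; this pair is one of those counted.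

With a further pair of the class in view, the gap at B3LYP-D3(BJ)/def2-SVP carries over to ωB97M-V/def2-TZVP as it is, within 1.1 kcal/mol in eight cases of ten; a barrier by itself moves by 0.8 kcal/mol in the median, more than a gap (0.7 kcal/mol) but less than twice as far; these numbers leave aside how near either level comes to the truth.

The gap of this pair moves by 0.1 kcal/mol, which lies within the 1.1 kcal/mol that covers eight cases of ten; and the order that is called at B3LYP-D3(BJ)/def2-SVP cannot be called at ωB97M-V/def2-TZVP.

How often such an estimate holds was counted on some computed cases of the class; for further cases it may hold less often.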